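Anyone who makes compounds like this one looks at the sulfur of the drawing first: `COc1cccc([S@:3]([CH2:7][CH:1]=[CH2:5])=[O:9])c1>>COc1cccc([S:3][O:9][CH2:5][CH:1]=[CH2:7])c1`. In the starting sulfoxide, S3 carries three groups: the oxygen O9, drawn double-bonded to it; an allyl chain, attached through its methylene carbon C7; and a benzene ring with a methoxy group meta to the sulfur. The sulfur is drawn with a defined configuration. The allyl chain has no substituents: C7 is joined to C1, which bears one hydrogen and is double-bonded to C5, a terminal methylene carbon. The reacting atoms S3, O9, C5, C1 and C7 form a ring of five atoms at the transition state. At the far end of the chain, C5-O9 forms, and at the near end, C7-S3 breaks. In the same step, C5-C1 drops to a single bond, C1-C7 rises to a double bond, and S3-O9 drops to a single bond. The product is an allyl sulfenate ester: S3 now bears only the aryl ring and O9, O9 bears C5, and C7 has become the terminal methylene carbon of the alkene. As drawn, this reaction is a [2,3]-sigmatropic rearrangement of an allylic sulfoxide or selenoxide (the Mislow-Evans type); a card (a summary in numbers, counted over reactions of one class) of that class is counted over 32 such reactions that we have computed ourselves; without exception they start from an allyl methyl sulfoxide with a group on the middle carbon or an (E) group on the far end carbon of the allyl part, or a sulfoxide with an unsubstituted allyl group and a carbon group other than methyl on sulfur; each holds 11 to 15 non-hydrogen atoms in all. The level is ωB97M-V/def2-TZVP//B3LYP-D3(BJ)/def2-SVP in the gas phase, the energies are electronic, and a barrier counts from the minimum at the reactant end of the path. On the card the middle eight tenths of the barriers run from 23.0 kcal/mol to 26.3 kcal/mol, around a median of 24.4 kcal/mol. The card's test on itself: each member is left out in turn and given the median of the others; the mean absolute error is 1.3 kcal/mol, and 81% of the estimates lie within two kcal/mol. This reaction's own estimate, made without it, is 24.5 kcal/mol. Calculated, this reaction's barrier is 23.9 kcal/mol. This barrier lies inside the span in which eight of ten of the card's barriers lie. The estimate came out 0.6 kcal/mol too high, a miss smaller than the card's mean error of 1.3 kcal/mol. At the saddle point, C5-O9 spans 2.03 Å to 2.13 Å over the card's middle eight tenths, is estimated at 2.06 Å and calculated at 2.10 Å; C7-S3 spans 2.44 Å to 2.61 Å over the card's middle eight tenths, is estimated at 2.48 Å and calculated at 2.49 Å.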